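`Fc1ccc([C:1]2=[C:4](Cl)[C:7](=[O:10])[C:6](=[O:5])[O:2]2)cc1`

The carbon C1 carries a para-fluorophenyl group and the ring oxygen O2, and a double bond joins it to C4, which carries a chlorine atom. Next to C4 stands the carbonyl carbon C7 with its oxygen O10, and next to C7 stands another carbonyl carbon, C6 with its oxygen O5, which closes the ring through O2. The reaction as drawn is `Fc1ccc([C:1]2=[C:4](Cl)[C:7](=[O:10])[C:6](=[O:5])[O:2]2)cc1>>[O+:5]#[C-:6].Fc1ccc([C:1](=[O:2])[C:4](Cl)=[C:7]=[O:10])cc1`. The step drawn here, read from left to right, is a loss of carbon monoxide from a furan-2,3-dione to an alpha-oxoketene.

The reactant `[O:5]=[C:6]1[O:2][C:1](c2ccc(F)cc2)=[C:4](Cl)[C:7]1=[O:10]` is a five-membered ring of four carbons, C1, C4, C7 and C6, and one oxygen, O2. Its two carbonyl groups stand side by side on C6 and C7, while the chlorine atom and the para-fluorophenyl group occupy the two neighbouring ring carbons, C4 and C1. Two bonds break, O2-C6 and C6-C7, and none forms. These are the two ring bonds of C6, and C6 departs with O5 alone as `[C-:6]#[O+:5]`. The C6-O5 bond, a double bond in the reactant, is drawn as a triple bond in that product, with a formal positive charge on O5 and a formal negative charge on C6. The remaining atoms of the ring open into the chain `[O:10]=[C:7]=[C:4](Cl)[C:1](=[O:2])c1ccc(F)cc1`. Along this chain, from O2 through C1 and C4 to C7, the drawn single and double bonds exchange places. O2-C1 rises to a double bond, and O2 becomes the oxygen of a ketone whose carbon C1 still bears the para-fluorophenyl group. C4-C1 drops to a single bond. C7-C4 rises to a double bond. In the drawn product, C7 therefore has two double bonds, one to C4 and one to O10, and this is the ketene unit. C4 keeps its chlorine atom and stands between the ketone carbon C1 and the ketene carbon C7. Every atom of the reactant appears in one of the two products, and one molecule gives two.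

How far a bond has come means the share that it has made of its change in Wiberg bond order between the path's two ends; energies are electronic, at B3LYP-D3(BJ)/def2-SVP, in the gas phase, counted from the minimum at the reactant end of the path. 35.4 kcal/mol is the barrier, +26.0 kcal/mol the reaction energy. At the saddle point O2-C6 measures 2.16 Å (bond order 0.19) and C6-C7 measures 2.15 Å (bond order 0.30). At the saddle point the two breaking bonds have come 74% of their way on the mean; its class, 158 steps computed alike, has a median of 69%, with eight of ten from 65% to 74%: this step lies at the upper edge of that span, within a point of its end. These steps split at their median reaction energy, +18.8 kcal/mol: the less uphill half has its saddle points at a median of 67%, the other half at 72%: in this class the bonds have come less far at the saddle points of the less uphill steps; this step is of the more uphill half. Three classes, computed alike and ordered by their median reaction energies, each with that median and, behind it, the median of how far the bonds have come at its saddle points: a retro-Diels-Alder loss of dinitrogen from the bicyclic adduct of an azine and an alkene, 196 steps: -35.2 kcal/mol, 39%; a [3,3]-sigmatropic rearrangement of an allylic imidate to an amide (the Overman type), 90 steps: -19.1 kcal/mol, 45%; this step's class, 158 steps: +18.8 kcal/mol, 69%. Of every 100 steps of this step's class 78 have the bond in O2-C6's place further along at the saddle point, 0 the one in C6-C7's place, and in 22 the two are level or no call can be made; in this step O2-C6 is the further along. Within 5 points of the median of this step's class: there lie eight of ten or more of its steps, and so much a next step of the class has to allow for; less far the less uphill that next step is. B3LYP-D3(BJ)/def2-SVP puts this step's reaction energy too high: on the same geometries ωB97M-V/def2-TZVP gives +18.4 kcal/mol. At ωB97M-V/def2-TZVP the median reaction energy for this step's class would be about +12 kcal/mol in place of +18.8 kcal/mol.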